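Which groups sit on the reacting atoms of `COC[C@H:9](C)[OH:5].CC/[CH:8]=[N:1]/C>>COC[C:9](C)=[O:5].CC[CH2:8][NH:1]C`?

The step drawn here, read from left to right, is an uncatalysed transfer of two hydrogens from an alcohol to an imine.

What does the alcohol carry? The alcohol `COC[C@H:9](C)[OH:5]` has its hydroxyl group on C9, and O5 of that group holds H5. C9 also bears H9, a methyl group and a methoxymethyl group, and it is drawn as a stereocentre.

What does the imine carry? The imine `CC/[CH:8]=[N:1]/C` has its double bond between C8 and N1. C8 bears an ethyl group and one hydrogen, and N1 bears a methyl group.

What stands on the product side? The ketone `COC[C:9](C)=[O:5]` holds the methyl and methoxymethyl groups on C9, which is no longer a stereocentre. The amine `CC[CH2:8][NH:1]C` has C8 as a methylene group between the ethyl group and N1, and N1 keeps its methyl group.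

Which bonds are new, and which are gone? H9-C8 and H5-N1 are new on the product side, while H9-C9 and O5-H5 are gone. H9 passes from one carbon to another, and H5 passes from oxygen to nitrogen. C9-O5 rises to a double bond, and C8-N1 drops to a single bond.

Both levels are run on one set of geometries, from B3LYP-D3(BJ)/def2-SVP; a reaction energy is the difference between the separate, relaxed molecules of the two sides; electronic energies in the gas phase are used throughout. For this step the calculation gives a reaction energy of -4.7 kcal/mol at B3LYP-D3(BJ)/def2-SVP and of -3.6 kcal/mol at B3LYP-D3(BJ)/def2-TZVP; that is a shift of +1.1 kcal/mol. For this class (168 counted steps), shifts run from +1.2 kcal/mol to +3.2 kcal/mol in eight cases of ten, with a median of +2.1 kcal/mol; among those counted, this step lies under that span. For a further step in this class, add 2.1 kcal/mol to its reaction energy at B3LYP-D3(BJ)/def2-SVP to estimate the one at B3LYP-D3(BJ)/def2-TZVP; the margin is 1.1 kcal/mol (how far the span above reaches from its median); it is the shift's spread that the margin measures: how near either level comes to the true value is another matter. On this step: -4.7 kcal/mol plus 2.1 kcal/mol gives -2.6 kcal/mol, against -3.6 kcal/mol at B3LYP-D3(BJ)/def2-TZVP; 1.0 kcal/mol apart, inside the margin; a step beyond the span's end nearer the median can still lie inside the margin, which is the span's longer side.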